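`[Cl-:1].C=C[CH2:2][Cl:5]`

Two bonds are at stake, and each has to be accounted for. Cl1-C2 forms; C2-Cl5 breaks. The reaction as drawn is `[Cl-:1].C=C[CH2:2][Cl:5]>>C=C[CH2:2][Cl:1].[Cl-:5]`. The incoming partner is the chloride ion `[Cl-:1]`, which carries a formal negative charge and has no bond at all. The other partner is `C=C[CH2:2][Cl:5]`, where C2 is a methylene carbon that holds Cl5 on one side and a vinyl group on the other. The products are `C=C[CH2:2][Cl:1]` and `[Cl-:5]`: the same molecule and the same ion, with the two chlorine atoms in exchanged roles. The drawing shows that much and nothing beyond it.

What has to be known, then? Where do the atoms stand at the reactant end of the stretch in which the bonds change, and what is the energy there? How high is the top of the path? Where do the atoms stand on the product side of it? And do the two bonds change one after the other, or not?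

None of these questions can be put in numbers until the terms are fixed. For the energies, the level is B3LYP-D3(BJ)/ma-def2-SVP (with p functions on hydrogen) in a conductor-like polarizable continuum model of acetonitrile and the energies are given in electronic energy, unless something else is named; a barrier is counted from the complex of the two partners; the geometries were optimised in that medium too. For the bonds, the bond orders are of Wiberg's kind, in the IAO basis.

Start at the reactant end and look at C2 and its two chlorine neighbours. What are the two distances, and what does the bond order say of each contact? In the calculation, at 1% of the stretch of the path in which the bonds change the electronic energy at B3LYP-D3(BJ)/ma-def2-SVP (with p functions on hydrogen) in a conductor-like polarizable continuum model of acetonitrile is 5.0 kcal/mol above the complex of the two partners, with Cl1-C2 at 3.05 Å (bond order 0.04), C2-Cl5 at 1.97 Å (0.83).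

The next thing to ask about is the height of the path's top. The computed path has a 14.2 kcal/mol barrier in electronic energy above the complex of the two partners at B3LYP-D3(BJ)/ma-def2-SVP (with p functions on hydrogen) in a conductor-like polarizable continuum model of acetonitrile. Is one answer enough for a careful reader? Beside it stands a 21.6 kcal/mol barrier in electronic energy above the complex of the two partners at ωB97M-V/def2-TZVP//B3LYP-D3(BJ)/ma-def2-SVP (with p functions on hydrogen) in a conductor-like polarizable continuum model of acetonitrile.

Now move to the product side and look at the same three atoms again. The things to read are once more the two distances at C2, the two bond orders and the energy. On that side, at 74% of the stretch of the path in which the bonds change the electronic energy at B3LYP-D3(BJ)/ma-def2-SVP (with p functions on hydrogen) in a conductor-like polarizable continuum model of acetonitrile is 11.6 kcal/mol above the complex of the two partners, with Cl1-C2 at 2.26 Å (bond order 0.59), C2-Cl5 at 2.80 Å (0.12).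

One question is still open, and the drawn structures cannot settle it. They show the two chlorine atoms only in their exchanged roles. They are silent on the sequence of the two changes. As for that sequence, along the path C2-Cl5 changes before Cl1-C2.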